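Student: For `C[CH2:4][S:2][S@@:6](C1CCC1)=[O:7]>>C[CH:4]=[S:2].C1CC([S:6][OH:7])C1`, how do I work out what happens to the bonds, and how high the step climbs?

Tutor: Start with what has to be made and broken. H4-O7 forms, while H4-C4 and S2-S6 break. Reading both sides of the drawing, C4-S2 rises to a double bond and S6-O7 drops to a single bond. The step drawn here, read from left to right, is a syn elimination of a thiosulfinate over five centres, giving a thiocarbonyl compound and a sulfenic acid.

Now look at what surrounds those atoms. C4 carries a methyl group besides H4 and S2. S6 carries a four-membered carbon ring besides S2 and O7. H4 has to travel from C4 to O7, and those two atoms are linked through S2 and S6. That gives you your questions. Is there an intermediate anywhere on the path? Does H4 leave C4 and reach O7 in one motion, or does one of those bonds run ahead? What does S2-S6 do meanwhile?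

In the calculation the reacting atoms form a ring of five atoms at the transition state, and the path has a single stage. Take the lengths next. The reactant has H4-C4 measuring 1.11 Å at the reactant end of the path and S2-S6 measuring 2.23 Å. The saddle point has 1.21 Å for H4-O7 and 1.39 Å for H4-C4 and 2.59 Å for S2-S6 at the transition state. The sulfenic acid has H4-O7 measuring 0.98 Å at the product end of the path.

Lengths of different bonds are hard to set side by side, so turn to bond orders. The charges are IAO charges and the bond orders are of Wiberg's kind, in the IAO basis, at B3LYP-D3(BJ)/def2-SVP. H4-O7 has made 54% of its change in bond order at the transition state, and H4-C4 has made 56% of its change in bond order. On the hydrogen's transfer, along the path H4-C4 and H4-O7 change together, and H4-C4 and H4-O7 are about equally far along at the transition state. For the sulfur-sulfur bond, S2-S6 has made 50% of its change in bond order at the transition state. On average the three forming and breaking bonds stand at 53% of their change in bond order, and this is a central transition state.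

Which motion carries the molecule over the saddle point? The optimised structure has a single imaginary frequency of 1308i cm-1. Of the stretching of the three forming and breaking bonds in the imaginary mode, H4-C4 makes up 52%, and of the stretching of the three forming and breaking bonds in the imaginary mode, H4-O7 makes up 48%. For the remaining bond, of the stretching of the three forming and breaking bonds in the imaginary mode, S2-S6 makes up 0%.

Only now ask how high the climb is and where the step ends. Unless something else is named, an energy here is an electronic energy at ωB97M-V/def2-TZVP on geometries from B3LYP-D3(BJ)/def2-SVP in the gas phase and a barrier is counted from the minimum at the reactant end of the path. The climb comes out as a barrier of 28.7 kcal/mol in electronic energy above the minimum at the reactant end of the path at ωB97M-V/def2-TZVP//B3LYP-D3(BJ)/def2-SVP in the gas phase. The step closes with a reaction energy of 17.0 kcal/mol in electronic energy between the minima at the two ends of the path at ωB97M-V/def2-TZVP//B3LYP-D3(BJ)/def2-SVP in the gas phase.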